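Note to self, on what "the barrier" means for one single step.

Start from the drawing: `C=C[N:6]=[N+:7]=[N-:3].CS(=O)(=O)/[CH:2]=[CH:1]/C>>C=C[N:6]1[N:7]=[N:3][C@@H:1](C)[C@@H:2]1S(C)(=O)=O`. On the azide side, N6 carries the vinyl group, N7 is the central nitrogen, and N3 is the terminal nitrogen with no substituent. On the alkene side, C2 carries the methylsulfonyl group and C1 carries the methyl group, with one hydrogen on each carbon.

Reading across to the product, N6-C2 forms and N3-C1 forms. The product has a five-membered ring, made of N6, N7, N3, C1 and C2. C2-C1 drops to a single bond, and N6-N7 drops to a single bond as well. The vinyl group stays on N6, outside the ring, and the methylsulfonyl and methyl groups end up on neighbouring ring carbons.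

The step drawn here, read from left to right, is a 1,3-dipolar cycloaddition of an azide to an alkene.

Questions to keep open: how high is the saddle point of this step, and what happens to that height when only the method behind the energy changes?

A height needs a convention, so I write it down now: what follows is electronic energy at ωB97M-V/def2-TZVP on geometries from B3LYP-D3(BJ)/def2-SVP in the gas phase, with each barrier counted from the separated molecules, wherever nothing else is named. This step has a 19.1 kcal/mol barrier in electronic energy above the separated molecules at ωB97M-V/def2-TZVP//B3LYP-D3(BJ)/def2-SVP in the gas phase.

Now I keep the structures and swap the method. Level after level on the same structures (the saddle point and the minima on both sides, from B3LYP-D3(BJ)/def2-SVP), the barrier in electronic energy above the separated molecules in the gas phase reads 10.7 kcal/mol at B3LYP-D3(BJ)/def2-SVP, 19.6 kcal/mol at B3LYP/6-31G(d), 11.2 kcal/mol at B3LYP-D3(BJ)/6-31G(d) and 19.1 kcal/mol at ωB97M-V/def2-TZVP.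

Each of the two variants on the smaller basis also deserves a line of its own against the level that produced the geometry. One shift to keep: with B3LYP-D3(BJ)/def2-SVP as the reference, B3LYP/6-31G(d)//B3LYP-D3(BJ)/def2-SVP gives a barrier, counted from the separated molecules, that is 8.9 kcal/mol higher, in electronic energy in the gas phase (this shift includes the effect of dropping the dispersion correction). The second shift to keep: with B3LYP-D3(BJ)/def2-SVP as the reference, B3LYP-D3(BJ)/6-31G(d)//B3LYP-D3(BJ)/def2-SVP moves the barrier, counted from the separated molecules, by no more than 0.5 kcal/mol, in electronic energy in the gas phase: the two values count as about the same.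

Last, where the step leads. The step ends with a reaction energy that comes to -20.5 kcal/mol in electronic energy between the minima at the two ends of the path at B3LYP-D3(BJ)/def2-SVP in the gas phase. The path closes with a reaction energy that comes to -23.8 kcal/mol in electronic energy between the minima at the two ends of the path at ωB97M-V/def2-TZVP//B3LYP-D3(BJ)/def2-SVP in the gas phase.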